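The reactant `N[c:8]1[cH:2][cH:5]o[n:6]1` is a five-membered ring of three carbons, one nitrogen and one oxygen. C8 carries the amino group and is joined in the ring to N6 and to C2. N6 is bonded to the ring oxygen, and that oxygen is bonded to C5. C5 and C2 each carry one hydrogen and are joined to each other.

What has to change to reach `N[C:8]1=[CH:2][CH:5]2O[N:6]12`? One new bond is drawn across the ring: C5-N6 forms. No bond of the ring is cut. C5, the oxygen and N6 then make up a three-membered ring, and C8, C2, C5 and N6 a four-membered ring that shares the new bond with it. As drawn, the product has its one double bond between C8 and C2, while N6 is singly bonded to the oxygen, to C5 and to C8.

What would one expect from these structures alone? The forecaster reasoned that the flat ring would give up its special stabilisation and that two small fused rings would be costly to build. It thought the amino group would offer no help on the way. The forecaster expected the product to lie high above the reactant, so the transition state should look like the product. The forecaster argued that a single forming bond with no cleavage beside it should leave no room for a second event on the path. The barrier was expected to exceed that of ordinary bond-forming steps.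

Two conventions are needed for following the path. On energies, energies are given in electronic energy at B3LYP-D3(BJ)/def2-SVP in the gas phase, unless something else is named, and a barrier is counted from the minimum at the reactant end of the path. On the bonds, by bond order is meant the Wiberg bond order in the IAO basis, by charge the IAO charge.

Where do C5 and N6 stand at the start of the stretch? 2% into the stretch of the path in which the bonds change, the electronic energy at B3LYP-D3(BJ)/def2-SVP in the gas phase stands at 89.9 kcal/mol above the minimum at the reactant end of the path; C5-N6 is 1.93 Å long (bond order 0.20).

Where on this stretch is the saddle point? In the calculation, the transition state lies at 22% of the stretch of the path in which the bonds change. As to its position, the blind forecast that the transition state would be late does not hold: judged by how far the bond changes have come, the transition state is early.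

How high is the top? The path's own level yields a barrier in electronic energy above the minimum at the reactant end of the path at B3LYP-D3(BJ)/def2-SVP in the gas phase that comes to 93.7 kcal/mol. Single points on the same geometries give a barrier in electronic energy above the minimum at the reactant end of the path at ωB97M-V/def2-TZVP//B3LYP-D3(BJ)/def2-SVP in the gas phase that comes to 90.8 kcal/mol. The blind forecast of 68.0 kcal/mol for the barrier in electronic energy above the minimum at the reactant end of the path at B3LYP-D3(BJ)/def2-SVP in the gas phase was 25.7 kcal/mol too low.

The next thing to look at is the same pair of atoms beyond the top, on the way to the bicyclic product. 74% into the stretch of the path in which the bonds change, the electronic energy at B3LYP-D3(BJ)/def2-SVP in the gas phase stands at 82.0 kcal/mol above the minimum at the reactant end of the path; C5-N6 is 1.63 Å long (bond order 0.83).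

Does the path hold a second event? Regarding its shape, the blind forecast that the path would run in one stage holds: the path has a single stage.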